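Start at the reactant end of the path, with the two molecules as drawn: `C[N-:7][N+:2]#[C:9]C(F)(F)F.C[C:1]#[C:6]c1ccoc1>>C[n:7]1[n:2][c:9](C(F)(F)F)[c:6](-c2ccoc2)[c:1]1C`. The left-hand molecule has a methyl group on N7, which carries the formal minus charge; N7 is joined to N2, which carries the formal plus charge, and N2 is tied by a triple bond to C9, which holds the trifluoromethyl group. The other molecule on the left of the arrow is an alkyne, with a methyl group on C1 and a furan ring on C6.

The step drawn here, read from left to right, is a 1,3-dipolar cycloaddition of a nitrile imine to an alkyne.

Reading the drawing as a synthetic chemist, I see a chain of three atoms, N7, N2 and C9, and a unit of two atoms, C1 and C6. On the right of the arrow all five sit in one ring. C1 keeps its methyl group, C6 its furan ring and C9 its trifluoromethyl group. C9 is now bonded to C6 and N7 to C1, so two bonds form: C9-C6 and N7-C1. C6-C1 is a triple bond on the left and a ring bond on the right, and the same goes for C9-N2.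

Someone who wants to make this ring has two plain things to ask: where the transition state sits on the way, and how high it stands. For everything that comes next, unless something else is named, barriers are counted from the complex of the two partners and given in electronic energy, in the gas phase, at B3LYP-D3(BJ)/def2-SVP. Likewise, the charges are IAO charges and the bond orders are of Wiberg's kind, in the IAO basis.

Where does the transition state lie? The transition state lies at 22% of the stretch of the path in which the bonds change.

The atoms to watch there are C9 and C6 on one side, N7 and C1 on the other. For these four atoms, the calculation finds that at 22% of the stretch of the path in which the bonds change, the electronic energy at B3LYP-D3(BJ)/def2-SVP in the gas phase is 12.5 kcal/mol above the complex of the two partners, with C9-C6 at 2.35 Å (bond order 0.22), N7-C1 at 2.41 Å (0.19).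

How high is that barrier? It comes out as a 12.5 kcal/mol barrier at B3LYP-D3(BJ)/def2-SVP in the gas phase, in electronic energy, above the complex of the two partners. Beside it stands a 14.5 kcal/mol barrier at ωB97M-V/def2-TZVP//B3LYP-D3(BJ)/def2-SVP in the gas phase, in electronic energy, above the complex of the two partners.

How far have the bond changes come at the transition state? Judged by how far the bond changes have come at the transition state, 16% on average (under 40% early, over 60% late), the transition state is early; the per cent of the stretch says where it lies on the way, which is another measure. The path runs in one stage.

Stay with C9-C6 and N7-C1 and move on along the path. At 74% of the stretch of the path in which the bonds change, the electronic energy at B3LYP-D3(BJ)/def2-SVP in the gas phase is 38.4 kcal/mol below the complex of the two partners, with C9-C6 at 1.67 Å (bond order 0.99), N7-C1 at 1.78 Å (0.87). At 74% of that stretch the path is not yet at its end: the energy there lies 69.4 kcal/mol above the minimum at the product end of the path. The calculation puts the step at a -107.8 kcal/mol reaction energy at B3LYP-D3(BJ)/def2-SVP in the gas phase, in electronic energy, between the minima at the two ends of the path.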